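I start with what is drawn. The dipole is `N#C[C:1]#[N+:3][O-:8]`. Its carbon C1 carries a cyano group and is joined to N3, and N3 bears the oxide oxygen O8. The alkene is `O=C/[CH:4]=[CH:9]/c1ccco1`. C4 carries the aldehyde group. C9 carries the furan ring. In the product `N#C[C:1]1=[N:3][O:8][C@H:9](c2ccco2)[C@H:4]1C=O` I see a new bond C1-C4 and a new bond O8-C9. C4-C9 drops to a single bond, and C1-N3 drops from a triple to a double bond. At the saddle point the reacting atoms make a ring of five atoms, and the aldehyde's carbonyl group is s-cis to the reacting C4-C9 double bond.

How high should the climb be? The forecaster reasoned that the cyano group makes the dipole electron-poor. It reasoned that the furan raises the highest occupied orbital of the alkene, and that the aldehyde pulls the other way. The forecaster concluded that an activated dipole should give a barrier on the low side for this kind of ring closure. For the reaction energy, the forecaster argued that two pi bonds are traded for two sigma bonds. It thought that the lost conjugation of the alkene would cost something. A strongly exothermic step was expected.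

Now I need an energy, and a convention for it: barriers are counted from the separated molecules; unless something else is named they are given in electronic energy, in the gas phase, at ωB97M-V/def2-TZVP//B3LYP-D3(BJ)/def2-SVP. For the saddle point I get a barrier in electronic energy above the separated molecules at ωB97M-V/def2-TZVP//B3LYP-D3(BJ)/def2-SVP in the gas phase that comes to 13.3 kcal/mol. The blind forecast of 11.0 kcal/mol for the barrier in electronic energy above the separated molecules at ωB97M-V/def2-TZVP//B3LYP-D3(BJ)/def2-SVP in the gas phase was 2.3 kcal/mol too low. The product side comes next, with a reaction energy in electronic energy between the separate, relaxed molecules of the two sides at ωB97M-V/def2-TZVP//B3LYP-D3(BJ)/def2-SVP in the gas phase that comes to -43.1 kcal/mol. On that energy, the blind forecast of -42.0 kcal/mol for the reaction energy in electronic energy between the separate, relaxed molecules of the two sides at ωB97M-V/def2-TZVP//B3LYP-D3(BJ)/def2-SVP in the gas phase was 1.1 kcal/mol too high, which counts as a hit.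

From where do I count? There is a second starting point, and it leads to a barrier in electronic energy above the complex of the two partners at ωB97M-V/def2-TZVP//B3LYP-D3(BJ)/def2-SVP in the gas phase that comes to 17.5 kcal/mol.

Next I keep the geometries and change the level. Side by side, on the geometries optimised at B3LYP-D3(BJ)/def2-SVP, the saddle point's and those of the minima on both sides, the barrier in electronic energy above the separated molecules in the gas phase comes to 9.1 kcal/mol at B3LYP-D3(BJ)/def2-SVP, 14.3 kcal/mol at B3LYP/6-31G(d), 9.5 kcal/mol at PBE0-D3(BJ)/def2-SVP, 13.8 kcal/mol at ωB97X-D/6-311+G(d,p) and 13.3 kcal/mol at ωB97M-V/def2-TZVP. I take the shifts one at a time. One step: in electronic energy in the gas phase, the change from B3LYP-D3(BJ)/def2-SVP to B3LYP/6-31G(d)//B3LYP-D3(BJ)/def2-SVP raises the barrier, counted from the separated molecules, by 5.2 kcal/mol. Another step: in electronic energy in the gas phase, the change from B3LYP-D3(BJ)/def2-SVP to PBE0-D3(BJ)/def2-SVP//B3LYP-D3(BJ)/def2-SVP moves the barrier, counted from the separated molecules, by 0.4 kcal/mol, which counts as about the same. And the remaining one: in electronic energy in the gas phase, the change from B3LYP-D3(BJ)/def2-SVP to ωB97X-D/6-311+G(d,p)//B3LYP-D3(BJ)/def2-SVP raises the barrier, counted from the separated molecules, by 4.7 kcal/mol.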